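`c1(c(O)cc([CH2:4][N:6]([C:5](=[O:2])[CH3:1])[c:3]2cc(OC)c(c(c2)OC)OC)cc1)OC`

The part that moves is the amide link C5-N6 of this molecule: `c1(c(O)cc([CH2:4][N:6]([C:5](=[O:2])[CH3:1])[c:3]2cc(OC)c(c(c2)OC)OC)cc1)OC`. The motion is a rotation around the bond from carbon to nitrogen in an N-aryl amide. On the carbon side, C5 carries the methyl carbon C1 and the carbonyl oxygen O2. On the nitrogen side, N6 carries two different groups. C4 is a methylene carbon leading to a benzene ring with a methoxy group and, beside it, a hydroxy group. C3 is a carbon of a second benzene ring, attached directly to N6 and bearing methoxy groups on its far edge. The turn therefore carries these two aromatic groups past the carbonyl oxygen, while the methyl group stays on C5. The neural network potential OrbMol v2 provided both energies and geometries. The drawing leaves several questions open. Which group on N6 faces O2 at each end of the motion? How do the two groups pass the oxygen at the top? Does the nitrogen keep its shape there, and does the bond C5-N6 stretch? Does a neighbouring bond turn as well? What does the crossing cost, and do the two end forms differ in energy?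

At the outset C4 stands on the side of O2, and at the finish C3 does. The torsion O2-C5-N6-C4 runs from about -5° at the outset to 69° at the top and to about -175° at the finish. At the top the dihedral angle O2-C5-N6-C3 comes to -64°; it is about -170° at the outset and about 0° at the finish. At the top both groups on N6 lean toward O2, one on each face of the carbonyl plane. Next come the bonds at the centre of the motion. C5-N6 is 1.44 Å at the top, against 1.37 Å at the outset and 1.37 Å at the finish. The angle sum at N6 reads about 340° at the top, against 358° at the outset and 360° at the finish. C5-O2 runs from 1.22 Å through 1.20 Å at the top to 1.22 Å. At the top C5-C1 is 1.50 Å; it is 1.51 Å at the outset and 1.51 Å at the finish. Away from the amide, the benzyl arm also takes part. A turn about C4-N6 comes with the motion. OrbMol v2 approximates ωB97M-V in def2-TZVPD. The energies remain to be read from the same calculation. The measure is gas-phase electronic energy, from the starting minimum, unless noted. The path crosses a saddle point 19.1 kcal/mol above the start in electronic energy and carries a barrier of 18.9 kcal/mol in free energy (298 K, one atmosphere, Grimme's treatment of low modes). A single initial conformer stands behind the barrier. Counted from the start, the final form is 5.2 kcal/mol higher in electronic energy. The profile also gives 13.9 kcal/mol in electronic energy for the reverse step. The free energy of the step at 298 K comes to 4.9 kcal/mol. Only one of the two paths over the top was computed.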